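`C1CCC(C[C@:6]2([Cl:4])[N:9]=[N:1]2)C1`

Chlorine, as Cl4, and a methylene group bearing a cyclopentane ring sit on C6, the carbon that also holds both bonds to nitrogen in the reaction as drawn: `C1CCC(C[C@:6]2([Cl:4])[N:9]=[N:1]2)C1>>C1CCC(C[C:6][Cl:4])C1.[N:9]#[N:1]`. The step drawn here, read from left to right, is a loss of dinitrogen from a diazirine to a carbene. The reactant, `[Cl:4][C:6]1(CC2CCCC2)[N:9]=[N:1]1`, is one molecule with a three-membered ring built from one carbon and two nitrogen atoms, and a double bond joins the two nitrogens of that ring. N9 and N1 carry no substituent of any kind, and C6 carries no hydrogen. No formal charge is drawn on any atom of the reactant. The product side consists of two separate molecules. One is the carbene `C1CCC(C[C:6][Cl:4])C1`, in which C6 is a two-bonded carbon with the chlorine directly on it. The other is dinitrogen, `[N:9]#[N:1]`, which holds N9 and N1 and nothing else. Two bonds are gone on the product side: C6-N9 breaks, and C6-N1 breaks. Between N9 and N1 the double bond of the ring rises to a triple bond. No bond between two previously unconnected atoms is new in the drawing, and the three-membered ring is gone with the loss of both bonds to C6. Throughout this class one molecule becomes two; the level is B3LYP-D3(BJ)/def2-SVP in the gas phase, for geometries and harmonic frequencies too; each reaction energy is the difference between the separate, relaxed molecules of the two sides: what the product side has, less what the reactant side has. The correction of this step is -4.2 kcal/mol: its reaction energy is 15.2 kcal/mol in electronic energy and 11.0 kcal/mol with zero-point energy. Splitting one molecule into two turns some vibrations into free motion; each vibration holds zero-point energy even at absolute zero, and the product side carries less of that energy. For the 8,144 computed steps of whatever class in which one molecule becomes two, the largest with 24 non-hydrogen atoms, the corrections have their median at -3.8 kcal/mol; -5.0 kcal/mol to -2.4 kcal/mol holds four in five; without a class to go by, the estimate is the electronic reaction energy less 3.8 kcal/mol, give or take 1.4 kcal/mol. The 107 steps counted for this class have their median correction at -4.1 kcal/mol, and four in five of the corrections lie between -4.4 kcal/mol and -3.2 kcal/mol; the step told here stands inside that range. With the class known, take 4.1 kcal/mol off a further step's electronic reaction energy to get the one with zero-point energy, with a margin of 0.9 kcal/mol (how far that range reaches from its median); what the margin covers is the correction's spread, not the error of a reaction energy. Worked on this step, the rule by the count of molecules gives 11.4 kcal/mol; computed: 11.0 kcal/mol; 0.4 kcal/mol apart, inside the count's margin of 1.4 kcal/mol. The class's rule, worked likewise: 15.2 kcal/mol less 4.1 kcal/mol gives 11.1 kcal/mol, 0.1 kcal/mol from the computed 11.0 kcal/mol, inside the class's margin of 0.9 kcal/mol; the nearer estimate is the class's.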